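`CCC[N+:8]([B-:6](Cl)(Cl)[CH2:1][CH:3]=[CH2:9])=[CH2:7]`

C9-C7 has to form and C1-B6 has to break in this step: `CCC[N+:8]([B-:6](Cl)(Cl)[CH2:1][CH:3]=[CH2:9])=[CH2:7]>>CCC[N:8]([B:6](Cl)Cl)[CH2:7][CH2:9][CH:3]=[CH2:1]`. As drawn, from left to right, this step is a transfer of the allyl group from boron to the imine carbon within the adduct of an allylborane with an imine, over a ring of six, giving an aminoborane.

The reactant is one molecule with formal charges on two bonded atoms: N8 is the positive end and B6 the negative one. N8 is double-bonded to the methylene carbon C7. B6 holds the allyl group through its methylene carbon C1; the chain continues through C3 to the terminal alkene carbon C9, and the double bond is drawn between C3 and C9. Two chlorines sit on B6 and a propyl group sits on N8.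

The product is one uncharged molecule, the aminoborane. N8 bears a chain of C7, C9, C3 and C1 in that order, and the double bond stands at its end, between C3 and C1.

C9-C7 is the new carbon-carbon bond, and it joins two methylene carbons: the alkene end of the allyl group and the imine carbon. C1-B6 is lost, which leaves B6 three-coordinate. N8-C7 drops to a single bond, C9-C3 drops to a single bond, and C3-C1 rises to a double bond. Both formal charges are gone on the product side.

The level is B3LYP-D3(BJ)/def2-SVP in the gas phase, for geometries and harmonic frequencies too; both reaction energies are taken between the reactant and the product, each at its lowest located minimum, the reactant side's energy being taken off the product side's; the class is one in which one molecule becomes another; free energies are for ideal gases at 298.15 K, each species at 1 atm; the entropy term of a correction is minus that temperature times the change of entropy, so a loss of entropy gives it a plus sign. In electronic energy the reaction energy is -21.9 kcal/mol, in free energy -20.5 kcal/mol: this step's correction comes to +1.4 kcal/mol. +0.1 kcal/mol is the entropy term by itself: with the count of molecules unchanged, translation carries over and rotation nearly so; beside the entropy term stands +1.3 kcal/mol of zero-point energy and thermal enthalpy. Whatever the class, over 17,607 computed steps in which one molecule becomes another, the largest with 26 non-hydrogen atoms, the correction has a median of +0.1 kcal/mol, and four in five lie between -1.6 kcal/mol and +3.1 kcal/mol; where no class is known, the rule by the count of molecules adds nothing to the electronic reaction energy; keep a margin of 3.0 kcal/mol. For the 192 steps counted in this class alone the correction has a median of +1.5 kcal/mol and spans +0.5 kcal/mol to +2.6 kcal/mol in four cases of five; the step told here stands inside that range. For a further step of the class: add 1.5 kcal/mol to its electronic reaction energy to obtain the one in free energy; margin 1.1 kcal/mol, that range's farthest reach from its median, which covers at least four in five of the counted steps; the two margins come from how far the corrections scatter; the error of the level itself is in neither; this class's margin exceeds half of its median correction (1.1 kcal/mol against 1.5 kcal/mol): four in five counted steps are corrected the same way, by anything from +0.5 kcal/mol to +2.6 kcal/mol, so the class's rule gives the sign rather than the amount. On this step the rule by the count of molecules adds nothing: -21.9 kcal/mol against -20.5 kcal/mol computed, 1.4 kcal/mol apart, inside the count's margin of 3.0 kcal/mol. Worked with the class's median, -21.9 kcal/mol plus 1.5 kcal/mol comes to -20.4 kcal/mol, which lies 0.1 kcal/mol from the computed -20.5 kcal/mol, inside the class's margin of 1.1 kcal/mol; the nearer estimate is the class's.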